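Problem. For the step `C[CH2:8][CH:1](C)[CH:6](N)[CH:5]=O>>C/[CH:1]=[CH:6]/N.C[CH2:8][CH:5]=O`, how high is the barrier, and which of C8-C5 and C6-C5 is further along at the transition state? The convention for the answer is this: what follows is electronic energy at B3LYP-D3/TZVP in the gas phase wherever nothing else is named, with each barrier counted from the reactant as the data set optimised it on its own. The saddle point and the energies, at B3LYP-D3/TZVP, come from the RGD1 data set, which assigned the saddle point to this reaction with a trained classifier and reports no path followed from it at a DFT level; ours, on the data set's geometries, are the bond orders and charges, at B3LYP-D3(BJ)/def2-SVP.

Solution. The drawn structures come first. In the reactant C1 carries a methyl group, the ethyl group whose methylene carbon is C8, and the carbon C6. C6 carries the amino group and the aldehyde carbon C5. On the product side there are two molecules: an enamine that keeps C1 and C6, and an aldehyde that keeps C8 and C5. Two single bonds are therefore lost and one is made. C1-C8 breaks, C6-C5 breaks, and C8-C5 forms as a new bond, while C6-C1 rises to a double bond. The four atoms C1, C6, C5 and C8 make up a ring of four at the saddle point.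

What would one expect from the structures alone? The forecaster pictured C8 as an alkyl carbon handed from C1 to C5 and bonded in part to both of them. It reasoned that an alkyl group should transfer poorly in so small a ring, since the migrating carbon could not keep good overlap with both partners. The forecaster thought that the amino group on C6 and the methyl group on C1 would help somewhat, but that this help could not make up for the unfavourable arrangement of four centres. It therefore expected a barrier like that of a thermal alkyl shift in an unactivated system. For the geometry, the forecaster expected both partial bonds to C8 to be long and close to equal. It reasoned that the carbonyl carbon should draw C8 in, so that the forming bond would be the shorter of the two.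

The height of the barrier is the opening question, and for it the calculation gives a barrier in electronic energy at B3LYP-D3/TZVP in the gas phase (above the reactant as the data set optimised it on its own) that comes to 83.0 kcal/mol. On this height: the blind forecast of 65.0 kcal/mol for the barrier in electronic energy at B3LYP-D3/TZVP in the gas phase (above the reactant as the data set optimised it on its own) came out 18.0 kcal/mol too low. For the balance between the two sides the calculation gives a 15.3 kcal/mol reaction energy in electronic energy at B3LYP-D3/TZVP in the gas phase (between the molecules of the two sides, each as the data set optimised it on its own). The back reaction, in which the enamine and the aldehyde combine, has a reverse barrier of 67.8 kcal/mol in electronic energy at B3LYP-D3/TZVP in the gas phase (above the separate products, each as the data set optimised it on its own).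

Next comes the geometry of the four-membered ring. The calculation gives lengths of 1.98 Å for C8-C5 and 1.67 Å for C6-C5 and 2.39 Å for C1-C8 at the transition state. On the forming bond: the forecast of 2.05 Å for C8-C5 came out 0.07 Å too long, which counts as a hit. On the breaking bond to C8: the forecast of 2.15 Å for C1-C8 came out 0.24 Å too short.

The remaining question needs a yardstick for how much each bond has changed: by bond order is meant the Wiberg bond order in the IAO basis, by charge the IAO charge, at B3LYP-D3(BJ)/def2-SVP on the data set's geometries. For the bond between C6 and the aldehyde carbon the calculation shows that C6-C5 has made 28% of its change in bond order at the transition state. For the new bond it shows that C8-C5 has made 51% of its change in bond order. The comparison asked for is then plain: C8-C5 is further along than C6-C5 at the transition state.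

Answer: a barrier of 83.0 kcal/mol in electronic energy at B3LYP-D3/TZVP in the gas phase (above the reactant as the data set optimised it on its own); C8-C5 further along than C6-C5 at the transition state.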